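The forecaster's first thought went to the furan in this drawing: `COc1c(OC)c(OC)cc(N(Cc2cc(F)c(OC)cc2)C(=O)/[CH:9]=[CH:3]/C)c1.[cH:1]1[cH:8][cH:7]o[cH:6]1>>[C@@H:9]1(C(N(Cc2ccc(OC)c(c2)F)c2cc(c(OC)c(OC)c2)OC)=O)[C@H:3]([C@@H:7]2O[C@H:6]1[CH:1]=[CH:8]2)C`. The reaction is a Diels-Alder reaction. The forecaster reasoned that the furan should be a poor diene because it would give up the stabilisation of its ring.

What has to be known here? Two bonds form, C3-C7 and C9-C6. C3 carries the methyl group and C9 carries the carbonyl group of the amide. So two questions stand open: how high the barrier is, and how long each forming bond is at the saddle point.

On the barrier, the other partner needs examining too. The forecaster reasoned that the tertiary amide would be a weak activator. It thought that the groups on nitrogen would twist the carbonyl group and reduce its conjugation. It reasoned that nitrogen donation into the carbonyl would further lower its electron-withdrawing power. The methyl group on C3 was thought to add to this by donating electron density into the alkene. The forecaster concluded that these effects would push the barrier up. It reasoned that the contact between the two partners would be partly lost at the saddle point, and that this would push the barrier up further.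

What about the lengths? The forecaster expected a fairly late transition state because the furan would lose its ring stabilisation. It reasoned that polarisation of the alkene would make C3 the electrophilic end. It expected C3-C7 to be the shorter of the two forming bonds. It thought that the methyl group on C3 and the weak acceptor strength would temper the difference. It guessed one length for each bond, with a moderate gap between them.

What stands behind the numbers that answer these questions? The energies and coordinates are those of OrbMol v2, a neural network potential. The potential was trained to match ωB97M-V/def2-TZVPD. A small network taught on like steps at the potential's target DFT level corrected geometries and energies alike. The scale is gas-phase electronic energy, from the two partners' complex.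

How high, then, is the barrier? The calculation puts the step at a 26.0 kcal/mol barrier. The blind forecast of 27.0 kcal/mol for the barrier came out 1.0 kcal/mol too high. The step as a whole comes with a -6.2 kcal/mol reaction energy between the minima at either end. The start is one located arrangement of the partners, in one conformer, which need not be the lowest.

How far has each bond changed at the transition state? GFN2-xTB provided charges and Wiberg bond orders. The two bonds that form carry a C3-C7 bond order of 0.44 in the transition structure and a C9-C6 bond order of 0.30. The alkene bond carries a C3-C9 bond order of 1.42. Within the furan ring, the computed structure has a C7-C8 bond order of 1.27, a C8-C1 bond order of 1.55 and a C1-C6 bond order of 1.33.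

What yardstick do the lengths need? The finished bonds supply it, with C3-C7 of length 1.56 Å at the product end and a C9-C6 distance of 1.57 Å at the end of the path.

Now the saddle point itself, taking the methyl-bearing carbon's bond. The optimised structure shows C3-C7 of length 2.00 Å in the transition state. The guess of 2.12 Å for C3-C7 lay 0.12 Å too long.

And the bond at the carbon that bears the carbonyl group? Here the same structure shows C9-C6 measuring 2.23 Å in the transition structure. The forecast of 2.28 Å for C9-C6 came out 0.05 Å too long. The carbonyl group on the alkene lies away from the diene (exo), and the other approach is not told here.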